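How do I read these two reactions off their drawings, and what does the calculation find for each of them?

`O=C[O:10][CH:7]1C[CH2:3]1>>O=C[O+:10]=[C-:7]C[CH3:3]` is the first reaction and `C/[N:12]=[C:2](/O)[C:5](O)=[C:4](C)C>>C[N:12]1[C:4](C)(C)[C:5](O)=[C:2]1O` is the second reaction, both as drawn. Let us take them one at a time and keep our eyes on the named atoms.

The first reaction starts from a single molecule, `O=C[O:10][CH:7]1C[CH2:3]1`, which is cyclopropyl formate. Read it from the left. A formyl group, a carbonyl carbon with one hydrogen of its own, is joined to the ester oxygen O10. O10 is joined to C7. That carbon belongs to a ring of three carbon atoms. The other two ring members are methylene groups; one of them is C3, the other carries no label. C7 bears one hydrogen, H7. Count the bonds to hydrogen while you are here: one on the formyl carbon, one on C7, two on each methylene group, six altogether.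

Two bonds break and one forms. C7-C3 breaks, which opens the ring. C7-H7 breaks too, and C3-H7 forms: the hydrogen leaves the carbon next to oxygen and lands on the methylene carbon at the other end of the opened bond. O10-C7 rises to a double bond. The atoms C7, C3 and H7 make up a ring of three at the saddle point, and the bond from C7 to O10 lies outside that ring. What is left is `O=C[O+:10]=[C-:7]C[CH3:3]`, an open chain. C3 is now a methyl group, the unlabelled methylene links it to C7, and C7 has no hydrogen at all. The drawing gives C7 a negative formal charge and O10 a positive one, with a double bond between them, and the formyl group on O10 is untouched.

The level is ωB97M-V/def2-TZVP on geometries from B3LYP-D3(BJ)/def2-SVP in the gas phase throughout; each barrier is counted from the minimum at the reactant end of the path. Temperature 298.15 K; zero-point and thermal terms from a frequency calculation at B3LYP-D3(BJ)/def2-SVP. The barrier of the first reaction, kind by kind, in kcal/mol: 62.7 (electronic energy), 59.1 (with zero-point energy), 59.1 (enthalpy), 59.5 (free energy, harmonic, 1 atm), 59.2 (free energy, low modes after Grimme, 1 M).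

The second reaction also starts from a single molecule, `C/[N:12]=[C:2](/O)[C:5](O)=[C:4](C)C`. Its backbone is a chain of four atoms, N12, C2, C5 and C4, with double bonds at both ends of it: one between N12 and C2, one between C5 and C4, and a single bond from C2 to C5 in the middle. Every one of these atoms is substituted. N12 bears a methyl group, C2 a hydroxyl group, C5 a second hydroxyl group, and C4 two methyl groups. The bonds to hydrogen are nine in the three methyl groups and two in the hydroxyl groups, eleven altogether, and not one of them sits on a labelled atom.

One bond forms here and none breaks. C4-N12 forms and joins the two ends of the chain. The other three bonds stay in place and trade their orders. C2-N12 drops to a single bond, C2-C5 rises to a double bond, and C5-C4 drops to a single bond. The four named atoms are the ring of four at the saddle point. The product, `C[N:12]1[C:4](C)(C)[C:5](O)=[C:2]1O`, is a four-membered ring made of one nitrogen and three carbons. Its one double bond lies between the two carbons that bear hydroxyl groups, C4 has become a carbon with four single bonds, and N12 now has three single bonds. All methyl and hydroxyl groups sit where they sat at the start.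

The barrier of the second reaction, kind by kind, in kcal/mol: 62.2 (electronic energy), 60.5 (with zero-point energy), 60.1 (enthalpy), 61.3 (free energy, harmonic, 1 atm), 61.0 (free energy, low modes after Grimme, 1 M). A move of the standard state from 1 atm to 1 M changes neither free-energy barrier: one species goes in and one saddle point comes out in each reaction. Apart from the standard state, the last step moves the first reaction's barrier by about -0.3 and the second's by about -0.2 kcal/mol: the low modes' treatment after Grimme.

Now put the drawings next to each other. Both reactions are rearrangements within one molecule, and the atoms that go in are the atoms that come out. In the first reaction a ring of three opens to a chain; in the second reaction a chain closes to a ring of four. The product of the first reaction is drawn with formal charges, that of the second reaction with none. The first reaction moves a hydrogen from carbon to carbon, the second reaction leaves every hydrogen on the atom that held it. The elements differ as well: oxygen is among the named atoms of the first reaction, nitrogen among those of the second. The two molecules differ in size and in the groups they bear too, and the list is open. Set side by side by what the drawings show, one or more of the bonds that form or break in the first reaction end at a hydrogen atom, in the second reaction none does; both start from one molecule and end as one.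

For the hydrogen shift and the ring closure in turn, adding zero-point energy moves the first reaction's barrier by -3.6 and the second reaction's by -1.7 kcal/mol: the first reaction's step is the lower by 1.9 kcal/mol. In the cyclopropyl formate C7-H7 is the bond to hydrogen that breaks, and the first reaction has six modes above 2,500 cm-1 in the reactant and five at the saddle point; the second has eleven and eleven; in both the first count equals the number of bonds to hydrogen atoms; in the first reaction one bond to hydrogen breaks, C7-H7, and one such mode is missing at the saddle point; in the second reaction none breaks and none is missing. Split along the same line between the bonds to hydrogen and everything else, of the two zero-point steps the modes above 2,500 cm-1 give -4.7 in the first reaction and -0.2 kcal/mol in the second, 4.5 kcal/mol apart, the lower in the first reaction; all other modes together give +1.1 in the first and -1.5 kcal/mol in the second. Our pair puts a hydrogen shift beside a ring closure among heavy atoms, and in this pair, as in 79 of 100 of its kind, the lower zero-point step is that of the reaction with a hydrogen among the atoms whose bonds form or break. The modes above 2,500 cm-1 are the stretches of the bonds to hydrogen; in the first reaction the one such bond that breaks has no stretch of that kind at the saddle point: it has become the motion over the barrier, which carries no zero-point energy: so the first reaction's barrier with zero-point energy falls. For the cyclopropane opening, where a hydrogen goes from one carbon to another, -3.6 kcal/mol is the first reaction's zero-point step; the 830 reactions from one molecule, where a hydrogen goes from carbon to carbon, have a median of -3.7, with the first tenth at -5.2 and the last at -2.7 kcal/mol: it lies between the two tenths. Turning to the chain that closes to a four-membered ring, among the 2,894 reactions from one molecule with no hydrogen among the atoms whose bonds form or break, whose changing bonds close a ring of four, the zero-point step has a median of -1.9 and its first and last tenth at -3.3 and -0.8 kcal/mol: the second reaction's, -1.7 kcal/mol, lies between these two tenths. At the end of both accounts, hydrogen shift and ring closure side by side, the two barriers, within 1.0 kcal/mol of each other in electronic energy, lie 1.8 kcal/mol apart in free energy (low modes after Grimme, 1 M), the second reaction's the higher.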